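The forecaster in this case had the drawn structures and the list of bonds that change. No number from the calculation was in its hands, neither an energy nor a length. The reaction as drawn is `COC(=O)[C:4]1=[C:1](c2ccccn2)[O:7][C:10](=[O:5])[C:9]1=[O:8]>>COC(=O)[C:4]([C:1](c1ccccn1)=[O:7])=[C:9]=[O:8].[C-:10]#[O+:5]`. The step drawn here, read from left to right, is a loss of carbon monoxide from a furan-2,3-dione to an alpha-oxoketene.

The reactant is a five-membered ring with two adjacent carbonyl carbons, one of them also bonded to the ring oxygen. C10 carries O5 and stands between O7 and C9. C9 carries O8 and is joined to C4, which bears the ester group. C1 bears the pyridyl group and closes the ring through O7, and a double bond joins C4 to C1. Two bonds break: O7-C10 and C10-C9. C10 departs with O5 as carbon monoxide, O7 stays on C1 as a ketone oxygen, and C9 becomes the central carbon of the ketene, bonded to O8 and C4. In the drawing O7-C1 rises to a double bond, C9-C4 rises to a double bond, and C4-C1 drops to a single bond.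

The forecaster reasoned that two sigma bonds to a single carbon must break while the leaving fragment develops its triple bond. It judged that this cost should set the height of the barrier. It reasoned that the ester group and the pyridyl group should ease the step somewhat, and that the electron-poor ring should ease it a little further. The forecaster expected the carbon-carbon bond to run ahead of the carbon-oxygen bond. It reasoned that C9 should take on ketene character readily with O8 already in place as a carbonyl oxygen. It reasoned that O7 would have to pull electron density back toward C1 before it could release C10. The forecaster expected C10-C9 to stretch further at the transition state than O7-C10. The forecaster reasoned that one bond largely broken and the other partly broken would place the transition state at the centre of the path.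

Height is the first question. The level is ωB97M-V/def2-TZVP//B3LYP-D3(BJ)/def2-SVP in the gas phase and the energies are given in electronic energy, unless something else is named; a barrier is counted from the minimum at the reactant end of the path. Across the step as drawn, with carbon monoxide and the ketene as products, the calculation has a reaction energy of 9.0 kcal/mol in electronic energy between the minima at the two ends of the path at ωB97M-V/def2-TZVP//B3LYP-D3(BJ)/def2-SVP in the gas phase. For the climb it gives a 27.1 kcal/mol barrier in electronic energy above the minimum at the reactant end of the path at ωB97M-V/def2-TZVP//B3LYP-D3(BJ)/def2-SVP in the gas phase. The blind forecast of 32.0 kcal/mol for the barrier in electronic energy above the minimum at the reactant end of the path at ωB97M-V/def2-TZVP//B3LYP-D3(BJ)/def2-SVP in the gas phase lies 4.9 kcal/mol over the calculated value.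

The geometry comes next, one bond at a time. On the oxygen side the optimised structures have O7-C10 measuring 1.39 Å at the reactant end of the path and O7-C10 measuring 2.07 Å at the transition state. The forecast of 1.75 Å for O7-C10 is 0.32 Å shorter than the calculated value. On the carbon side the same two structures have C10-C9 measuring 1.56 Å at the reactant end of the path and C10-C9 measuring 2.05 Å at the transition state. The forecast of 2.05 Å for C10-C9 is exactly the calculated value and counts as a hit. The forecast that C10-C9 would stretch further than O7-C10, however, does not hold.

The path runs in one stage. How far each bond has come is a matter of electronic structure as well as distance. Charges are IAO charges and bond orders are Wiberg bond orders in the IAO basis, at B3LYP-D3(BJ)/def2-SVP. At the departing carbon the calculation has C10 with a charge of 0.47 e at the reactant end of the path and C10 with a charge of 0.28 e at the transition state. Its ring neighbour appears with C9 with a charge of 0.30 e at the reactant end of the path and C9 with a charge of 0.43 e at the transition state. The two breaking bonds appear with O7-C10 with a bond order of 0.24 and C10-C9 with a bond order of 0.38. The remaining ring bonds show O7-C1 with a bond order of 1.59, C9-C4 with a bond order of 1.38 and C4-C1 with a bond order of 1.16. The two carbonyl ends show C10-O5 with a bond order of 2.40 and C9-O8 with a bond order of 1.96. O7-C10 has covered 75% of the way to its product bond order, and C10-C9 has covered 56% of the way to its product bond order. At the transition state, C10-C9 is less advanced than O7-C10. The forecast that the carbon-carbon bond would run ahead does not hold. The pair of breaking bonds shows a synchronicity of 0.86 at the transition state. On average the two breaking bonds stand at 66% of their change in bond order at the transition state. The blind forecast that the transition state would be central does not hold: the transition state is late.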